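Let us put the step on the board: `CO[C:6]([CH:8]=[CH2:7])=[CH2:3].O=C1C=C(Cl)C(=O)[CH:1]=[CH:4]1>>CO[C:6]1=[CH:8][CH2:7][C@H:1]2C(=O)C(Cl)=CC(=O)[C@H:4]2[CH2:3]1`. On the left partner a methoxy group sits on C6, and C6 carries a double bond to the methylene end C3. Next to C6 stands C8, which is double-bonded to C7. On the right partner we see a six-membered ring with two carbonyl groups. C1 and C4 share a double bond, and each of them sits next to a carbonyl carbon. A chlorine stands on the ring's other double bond, on the carbon beside the carbonyl group that neighbours C1.

The step drawn here, read from left to right, is a Diels-Alder reaction.

Two bonds form, C7-C1 and C3-C4, and a new six-membered ring closes. C1-C4 drops to a single bond, C7-C8 drops to a single bond and C6-C3 drops to a single bond, while C8-C6 rises to a double bond. The transition state in question is the exo one, and its reacting atoms form a ring of six atoms.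

Before any numbers, we hear the reasoning of a blind forecast. The forecaster reasoned that the methoxy group on C6 would raise the diene's filled orbital, and that the two carbonyl groups would lower the dienophile's empty orbital. The forecaster concluded that this polarity match should put the barrier well below that of an unactivated case. For the whole step the forecaster reasoned that two pi bonds would be traded for two sigma bonds, and that the energy should fall steeply.

Now we need numbers, and with them a convention. Here the level is ωB97M-V/def2-TZVP//B3LYP-D3(BJ)/def2-SVP in the gas phase, energies are told in electronic energy and a barrier is measured from the separated molecules, save where something else is named.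

How high is the saddle point on that footing? The calculation gives a barrier of 16.4 kcal/mol in electronic energy above the separated molecules at ωB97M-V/def2-TZVP//B3LYP-D3(BJ)/def2-SVP in the gas phase. The blind forecast of 14.0 kcal/mol for the barrier in electronic energy above the separated molecules at ωB97M-V/def2-TZVP//B3LYP-D3(BJ)/def2-SVP in the gas phase turned out 2.4 kcal/mol too low.

We keep the structures and change the level of theory, and on the geometries optimised at B3LYP-D3(BJ)/def2-SVP, the saddle point's and those of the minima on both sides, the barrier in electronic energy above the separated molecules in the gas phase comes to 9.3 kcal/mol at B3LYP-D3(BJ)/def2-SVP, 13.6 kcal/mol at M06-2X/6-311+G(d,p), 12.5 kcal/mol at M06-2X/6-31G(d), 9.3 kcal/mol at PBE0-D3(BJ)/def2-TZVP and 16.4 kcal/mol at ωB97M-V/def2-TZVP. Let us write the differences beneath those entries. With B3LYP-D3(BJ)/def2-SVP as the reference, M06-2X/6-31G(d)//B3LYP-D3(BJ)/def2-SVP gives a barrier, counted from the separated molecules, that is 3.2 kcal/mol higher, in electronic energy in the gas phase. Next on the board, with B3LYP-D3(BJ)/def2-SVP as the reference, M06-2X/6-311+G(d,p)//B3LYP-D3(BJ)/def2-SVP gives a barrier, counted from the separated molecules, that is 4.3 kcal/mol higher, in electronic energy in the gas phase. The third entry is plain: from B3LYP-D3(BJ)/def2-SVP to PBE0-D3(BJ)/def2-TZVP//B3LYP-D3(BJ)/def2-SVP the barrier, counted from the separated molecules, moves by 0.0 kcal/mol: the two values count as about the same; both barriers are in electronic energy in the gas phase.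

One last column goes on the board. To begin, going from the gas phase to a conductor-like polarizable continuum model of acetonitrile at B3LYP-D3(BJ)/def2-SVP, in electronic energy, lowers the barrier, counted from the separated molecules, by 1.2 kcal/mol. With the second model of that solvent, going from the gas phase to the SMD (solvation model based on density) continuum model of acetonitrile at B3LYP-D3(BJ)/def2-SVP, in electronic energy, lowers the barrier, counted from the separated molecules, by 1.1 kcal/mol. Turning to the other solvent, going from the gas phase to a conductor-like polarizable continuum model of toluene at B3LYP-D3(BJ)/def2-SVP, in electronic energy, moves the barrier, counted from the separated molecules, by 0.6 kcal/mol: the two values count as about the same. Its second model completes the column: going from the gas phase to the SMD (solvation model based on density) continuum model of toluene at B3LYP-D3(BJ)/def2-SVP, in electronic energy, moves the barrier, counted from the separated molecules, by 0.1 kcal/mol: the two values count as about the same.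

So where does the step lead? The path has a -35.1 kcal/mol reaction energy in electronic energy between the minima at the two ends of the path at ωB97M-V/def2-TZVP//B3LYP-D3(BJ)/def2-SVP in the gas phase. It also has a -30.8 kcal/mol reaction energy in electronic energy between the minima at the two ends of the path at B3LYP-D3(BJ)/def2-SVP in the gas phase. The step has a -45.3 kcal/mol reaction energy in electronic energy between the separate, relaxed molecules of the two sides at ωB97M-V/def2-TZVP//B3LYP-D3(BJ)/def2-SVP in the gas phase. The blind forecast of -34.0 kcal/mol for the reaction energy in electronic energy between the separate, relaxed molecules of the two sides at ωB97M-V/def2-TZVP//B3LYP-D3(BJ)/def2-SVP in the gas phase turned out 11.3 kcal/mol too high.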